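Take a look at this reaction with me: `C=C[N:9]=[N+:2]=[N-:7].COC(=O)O[CH:6]=[C:3](C)C>>C=C[N:9]1[N:2]=[N:7][C:3](C)(C)[C@H:6]1OC(=O)OC`. On seeing these structures, the forecaster reasoned that the three-nitrogen unit would add across the carbon-carbon double bond in one concerted event. As drawn, from left to right, this step is a 1,3-dipolar cycloaddition of an azide to an alkene. Partner A is `C=C[N:9]=[N+:2]=[N-:7]`, which bears N2, N7 and N9, and partner B is `COC(=O)O[CH:6]=[C:3](C)C`, which bears C3 and C6.

Now read the drawing the way you would at the board. N9 carries the vinyl group and N7 is the terminal nitrogen, with N2 between them. C6 carries the carbonate oxygen and C3 carries two methyl groups. N9-C6 and N7-C3 are the two bonds that form, and in the product N9, N2, N7, C3 and C6 make up a five-membered ring.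

What should the alkene contribute? The forecaster reasoned that the carbonate oxygen on C6 would push electron density onto C3. It thought that the two methyl groups would enrich C3 further, which is probably mistaken, as methyl groups on C3 tend to push π electron density towards C6. And the azide? The forecaster judged that N7 would be the electrophilic end and that N9 would carry more negative character. That would pair C3 with N7 and C6 with N9. The forecaster concluded that this pairing should be strongly favoured, so N7-C3 should be the shorter forming bond and N9-C6 the longer one.

How high should the barrier be? The forecaster argued that the vinyl group on N9 would soften the reactivity of the azide. It reasoned that the carbonate would be a weaker donor than a plain alkoxy group, and that the methyl groups on C3 would add some cost as N7 approached. The forecaster concluded that these points should all add to the barrier. And where on the path should the transition state sit? The forecaster pictured it midway between reactant and product.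

Now you turn to the calculation. The path has a single stage, and its saddle point has a single imaginary frequency of 354i cm-1. Start with the two forming bonds. In the optimised structure you find N9-C6 measuring 2.19 Å at the transition state. The forecast of 2.35 Å for N9-C6 turned out 0.16 Å too long. At the other end of the ring, the same structure has N7-C3 measuring 2.09 Å. The forecast of 2.05 Å for N7-C3 turned out 0.04 Å too short, which counts as a hit.

How high is the climb to that structure? Energies need a convention: the level is ωB97M-V/def2-TZVP//B3LYP-D3(BJ)/def2-SVP in the gas phase, the energies are given in electronic energy and a barrier is counted from the complex of the two partners, unless something else is named. The climb comes out as a barrier that comes to 26.1 kcal/mol in electronic energy above the complex of the two partners at ωB97M-V/def2-TZVP//B3LYP-D3(BJ)/def2-SVP in the gas phase. The blind forecast of 21.0 kcal/mol for the barrier in electronic energy above the complex of the two partners at ωB97M-V/def2-TZVP//B3LYP-D3(BJ)/def2-SVP in the gas phase turned out 5.1 kcal/mol too low. Across the whole step, you then have a reaction energy of -29.5 kcal/mol in electronic energy between the minima at the two ends of the path at ωB97M-V/def2-TZVP//B3LYP-D3(BJ)/def2-SVP in the gas phase. The new ring in the product has N9-C6 measuring 1.44 Å at the product end of the path and N7-C3 measuring 1.49 Å.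

Now look at the bonds themselves. The charges are IAO charges and the bond orders are of Wiberg's kind, in the IAO basis, at B3LYP-D3(BJ)/def2-SVP. What has moved between the partners? Partner A has taken up 0.13 e of charge at the transition state, and partner B has given up 0.13 e of charge at the transition state. The saddle point carries an N9-C6 bond order of 0.30 at the transition state and an N7-C3 bond order of 0.37. Inside the partners, you read off an N9-N2 bond order of 1.37, a C6-C3 bond order of 1.44 and an N2-N7 bond order of 2.07. Counted as progress, N9-C6 stands at 30% of its change in bond order, and N7-C3 stands at 39% of its change in bond order. The pair shows a synchronicity of 0.87 at the transition state. The two forming bonds have made 34% of their change in bond order on average at the transition state. So where on the path does the saddle point stand? The blind forecast that the transition state would be central does not hold: the transition state is early.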